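`CO[C@@:4]12[CH:2]=[CH:6][C@@H:5]([CH2:7][CH2:3]1)[C:9](C(F)(F)F)=[C:10]2[N+](=O)[O-]`

C4-C3 and C5-C7 are the bonds that have to break in `CO[C@@:4]12[CH:2]=[CH:6][C@@H:5]([CH2:7][CH2:3]1)[C:9](C(F)(F)F)=[C:10]2[N+](=O)[O-]>>CO[c:4]1[cH:2][cH:6][cH:5][c:9](C(F)(F)F)[c:10]1[N+](=O)[O-].[CH2:7]=[CH2:3]`. The step drawn here, read from left to right, is a retro-Diels-Alder loss of an alkene from a bicyclooctadiene to an arene.

The reactant is a bicyclic compound with two bridgehead carbons, C4 and C5, joined by three two-carbon bridges. In one bridge C2 and C6 share a double bond, in another C10 and C9 share a double bond, and in the third C3 and C7 are methylene carbons linked by a single bond. C4 bears a methoxy group and C5 bears a hydrogen. The nitro group stands on C10, the neighbour of C4, and the trifluoromethyl group stands on C9, the neighbour of C5. Two molecules stand on the product side. One is ethene, made up of C7 and C3 with their hydrogens. The other is an arene with a single six-membered carbon ring, whose methoxy, nitro and trifluoromethyl groups occupy three adjacent ring positions. No bond on the product side joins two atoms that were unbonded in the reactant. C7-C3 rises to a double bond. C4-C2, C4-C10, C6-C5 and C5-C9, each drawn single in the reactant, gain double-bond character as ring bonds of the arene. C2-C6 and C9-C10, the two drawn double bonds of the reactant, are ring bonds of the arene on the product side.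

All energies are electronic energies in the gas phase; the geometries come from B3LYP-D3(BJ)/def2-SVP and stay the same at both levels; each reaction energy is taken between the separate, relaxed molecules of the two sides. This step's reaction energy is -0.6 kcal/mol at M06-2X/def2-TZVP and 3.2 kcal/mol at ωB97M-V/def2-TZVP, a shift of +3.8 kcal/mol; so the reaction energy changes sign with the level. Within the class, over 149 counted steps, the median shift is +3.3 kcal/mol, with eight of ten between +2.9 kcal/mol and +3.8 kcal/mol; this step, one of those counted, lies at the upper end of that span. As to a further step of the class, add 3.3 kcal/mol to its reaction energy at M06-2X/def2-TZVP to estimate the one at ωB97M-V/def2-TZVP, give or take 0.5 kcal/mol, that span's farthest reach from its median; what the margin covers is the shift's spread among the counted steps, not the error of either level. Applied to this step, the rule turns -0.6 kcal/mol into 2.7 kcal/mol (plus 3.3 kcal/mol); the calculation at ωB97M-V/def2-TZVP has 3.2 kcal/mol, a gap of 0.5 kcal/mol, inside the margin.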